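Bonds to track in `COC[CH2:4][CH2:1][S@:6](C)=[O:3]>>COC[CH:4]=[CH2:1].C[S:6][OH:3]`: H4-O3 forms, H4-C4 and C1-S6 break, C4-C1 rises to a double bond, S6-O3 drops to a single bond.

As drawn, from left to right, this step is a sulfoxide syn elimination.

The reactant, `COC[CH2:4][CH2:1][S@:6](C)=[O:3]`, is a neutral open-chain sulfoxide, with no formal charges as drawn. S6 is a stereocentre, drawn with one defined configuration, and it carries three atoms: the carbon of a methyl group, O3 through a double bond, and the methylene carbon C1. From C1 the chain runs to C4, then to one further methylene carbon, then to an ether oxygen that bears a second methyl group. So the chain has three carbons and ends in a methoxy group. C1 bears two hydrogens besides its bonds to S6 and C4. C4 also bears two hydrogens: H4, which reacts, and one that stays. The atoms that react are linked in a row as drawn: H4 on C4, C4 on C1, C1 on S6, S6 on O3. The methoxy group, the methylene carbon next to it and the methyl group on S6 keep all their bonds.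

Breaking C1-S6 cuts the single molecule into two. One is `[CH2:1]=[CH:4]COC`, allyl methyl ether, whose new feature is the C4-C1 double bond: C1 is now a terminal methylene carbon and C4 bears one hydrogen. The other is `C[S:6][OH:3]`, methanesulfenic acid: O3 now bears the former H4, and S6 holds just its methyl group and O3, with no stereocentre left as drawn.

On geometries from B3LYP-D3(BJ)/def2-SVP throughout: electronic energies in the gas phase, with barriers from the reactant at its lowest located minimum.

Between M06-2X/def2-TZVP and ωB97M-V/def2-TZVP this step's barrier moves by +1.6 kcal/mol: from 36.4 kcal/mol to 38.0 kcal/mol.

For that change the class's median is +1.6 kcal/mol over 60 steps computed alike; eight of ten lie between +1.2 kcal/mol and +1.8 kcal/mol; this step lies inside that span.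

In eight of ten or more of these steps the class's median, added to the barrier at M06-2X/def2-TZVP, gave the barrier at ωB97M-V/def2-TZVP to within 0.4 kcal/mol: on a next step of the class computed alike allow for that much.

For this step the sum is 38.0 kcal/mol and the barrier at ωB97M-V/def2-TZVP 38.0 kcal/mol: 0.0 kcal/mol apart, within the allowance; without the median added the miss is 1.6 kcal/mol; this step is one of the 60 steps counted.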